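I start with the bonds to be made and broken in `F[C:4]F.CN(C)C(=O)[C:2]1=[CH:6]CCC1>>CN(C)C(=O)[C@:2]12CCC[C@H:6]1[C:4]2(F)F`. C4-C2 forms. C4-C6 forms. C2-C6 drops to a single bond. C4 carries two fluorines and is bonded to nothing else. C2 bears the dimethylamide group, and C6 carries a hydrogen. The product has a three-membered ring fused to the five-membered ring.

The step drawn here, read from left to right, is an addition of a singlet carbene to an alkene (cyclopropanation).

I have one saddle point to deal with. So what is its barrier? Which kind of energy do I quote? From which zero do I count? I need a convention before I can write down any energy. I fix it now: the setting, unless another is named: electronic energy, ωB97M-V/def2-TZVP//B3LYP-D3(BJ)/def2-SVP, the gas phase, with a barrier measured from the separated molecules.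

On that footing the calculation gives a barrier of 8.3 kcal/mol in electronic energy above the separated molecules at ωB97M-V/def2-TZVP//B3LYP-D3(BJ)/def2-SVP in the gas phase. That is my bare number. I keep the separated molecules as my zero and walk through the kinds of energy, one at a time. Zero-point energy comes in, and I write down a barrier of 9.6 kcal/mol in electronic energy with zero-point energy above the separated molecules at ωB97M-V/def2-TZVP//B3LYP-D3(BJ)/def2-SVP in the gas phase. Enthalpy is the next kind, with a barrier of 9.0 kcal/mol in enthalpy above the separated molecules at ωB97M-V/def2-TZVP//B3LYP-D3(BJ)/def2-SVP in the gas phase.

The free energy of activation is the Gibbs energy of the saddle point minus that of the starting point, at a stated temperature and standard state. Here I find a barrier of 21.5 kcal/mol in free energy (harmonic, 1 atm) above the separated molecules at ωB97M-V/def2-TZVP//B3LYP-D3(BJ)/def2-SVP in the gas phase. I switch the treatment of the low modes and arrive at a barrier of 21.9 kcal/mol in free energy (low modes after Grimme, 1 atm) above the separated molecules at ωB97M-V/def2-TZVP//B3LYP-D3(BJ)/def2-SVP in the gas phase. I go back to the harmonic treatment, switch the standard state and get a barrier of 19.6 kcal/mol in free energy (harmonic, 1 M) above the separated molecules at ωB97M-V/def2-TZVP//B3LYP-D3(BJ)/def2-SVP in the gas phase. Both switches at once bring me to a barrier of 20.0 kcal/mol in free energy (low modes after Grimme, 1 M) above the separated molecules at ωB97M-V/def2-TZVP//B3LYP-D3(BJ)/def2-SVP in the gas phase.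

That settles the kinds. What about the starting point? Everything so far begins at the separated molecules. There is a second zero. How far apart do the two zeros lie? Counted from the complex of the two partners the barrier in electronic energy at B3LYP-D3(BJ)/def2-SVP in the gas phase is 4.4 kcal/mol higher than counted from the separated molecules. The depth of the complex is no sharp number here: in a double-zeta basis close partners borrow each other's basis functions, and that lowers both the complex and the transition state by a few kcal/mol against the separated molecules.

From that second zero I note a barrier of 10.0 kcal/mol in electronic energy above the complex of the two partners at ωB97M-V/def2-TZVP//B3LYP-D3(BJ)/def2-SVP in the gas phase. For free energy I write down a barrier of 12.6 kcal/mol in free energy (harmonic, 1 atm) above the complex of the two partners at ωB97M-V/def2-TZVP//B3LYP-D3(BJ)/def2-SVP in the gas phase.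

Where does the step lead?

The path ends with a -50.4 kcal/mol reaction energy in electronic energy between the minima at the two ends of the path at ωB97M-V/def2-TZVP//B3LYP-D3(BJ)/def2-SVP in the gas phase.

I also note a -53.0 kcal/mol reaction energy in electronic energy between the minima at the two ends of the path at B3LYP-D3(BJ)/def2-SVP in the gas phase.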